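`C/[CH:8]=[C:6](\C)C[N:7]=[C:9]=N`

Notes to self on the ring where the bonds change: at the saddle point the reacting atoms C6, N7, C9 and C8 form a ring of four atoms. The starting material is `C/[CH:8]=[C:6](\C)C[N:7]=[C:9]=N`. C8 and C6 are the two carbons of the alkene, each carrying a methyl group, and a methylene group links C6 to N7. N7 is doubly bonded to C9, which is doubly bonded to the terminal nitrogen as well. The product is `[H]/N=[C:9]1/[N:7]2C[C:6]2(C)[CH:8]1C`.

Reading the change off the drawings: C8-C9 forms and C6-N7 forms, all in the same step. C6-C8 drops to a single bond, and N7-C9 drops to a single bond too. The terminal imine on C9 stays a double bond as drawn. In the product, C6, the methylene carbon and N7 make up a three-membered ring, and this ring shares its C6-N7 edge with a second ring of four members.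

The saddle point and the minima on both sides of it were optimised at B3LYP-D3(BJ)/def2-SVP; the other levels are single points on those geometries. What is open: how high is the climb, and how does the number differ when another level is applied to the same structures?

Convention, so I need not look it up again: energies are given in electronic energy at B3LYP-D3(BJ)/def2-SVP in the gas phase, unless something else is named, and a barrier is counted from the minimum at the reactant end of the path.

Shifts before absolute values, one level after the other. Set against B3LYP-D3(BJ)/def2-SVP, M06-2X/def2-TZVP//B3LYP-D3(BJ)/def2-SVP raises the barrier, counted from the minimum at the reactant end of the path, by 2.7 kcal/mol, both in electronic energy in the gas phase. Set against B3LYP-D3(BJ)/def2-SVP, ωB97M-V/def2-TZVP//B3LYP-D3(BJ)/def2-SVP moves the barrier, counted from the minimum at the reactant end of the path, by 0.1 kcal/mol, which counts as about the same, both in electronic energy in the gas phase.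

Now the barriers themselves, in the same order of levels: on the geometries optimised at B3LYP-D3(BJ)/def2-SVP, the saddle point's and those of the minima on both sides, the barrier in electronic energy above the minimum at the reactant end of the path in the gas phase comes to 50.0 kcal/mol at B3LYP-D3(BJ)/def2-SVP, 52.7 kcal/mol at M06-2X/def2-TZVP and 50.0 kcal/mol at ωB97M-V/def2-TZVP.

Where does the product end of the path lie? At the geometry's own level the step has a 24.3 kcal/mol reaction energy in electronic energy between the minima at the two ends of the path at B3LYP-D3(BJ)/def2-SVP in the gas phase. The next level assigns it an 18.9 kcal/mol reaction energy in electronic energy between the minima at the two ends of the path at M06-2X/def2-TZVP//B3LYP-D3(BJ)/def2-SVP in the gas phase. The third level comes to a 17.0 kcal/mol reaction energy in electronic energy between the minima at the two ends of the path at ωB97M-V/def2-TZVP//B3LYP-D3(BJ)/def2-SVP in the gas phase.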